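Notes to self on one step. The forecaster had the structures, the bonds that change, the level and the medium, and it had no number of the calculation. The step as drawn is `O=[c:8]1[o:9][n:1][c:2](-[c:6]2ccc(-c3c(F)c(F)c(F)c(F)c3F)nc2)[o:3]1>>O=[C:8]=[O:9].Fc1c(F)c(F)c(-c2cc[c:6]([N:1]=[C:2]=[O:3])cn2)c(F)c1F`. The step drawn here, read from left to right, is a loss of carbon dioxide from a dioxazolone to an isocyanate (the Lossen type).

Reading the left side: the ring has five atoms, C8, O9, N1, C2 and O3. C8 also bears an exocyclic oxygen. C2 bears a pyridine ring through C6, and that pyridine ring carries a pentafluorophenyl group. One bond forms and three break: C6-N1 forms, while C6-C2, N1-O9 and C8-O3 break. On the right side, C2-O3 rises to a double bond in the isocyanate, and O9-C8 rises to a double bond in the carbon dioxide.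

The forecaster pictured one concerted fragmentation. It reasoned that N1-O9 would be the weak bond and the trigger. It expected C8 to leave with its two oxygens as carbon dioxide through cleavage of C8-O3. The forecaster reasoned that N1 would then become electron deficient. It expected C6 to relieve that deficiency by shifting from C2 to N1.

For the height of the barrier, the forecaster looked at the migrating group. It argued that the pyridine ring would be electron poor, from its ring nitrogen and from the perfluorinated aryl group. It inferred that migration would be somewhat less assisted than for an electron-rich aryl group. It guessed a barrier a little above that of a simple phenyl case.

For the geometry, C6 should bridge between C2 and N1 at the transition state. C8-O3 should be clearly stretched but not gone. The forecaster guessed a length for each of these two bonds, C6-C2 and C8-O3. It reasoned that bond breaking would be well advanced and that C6-N1 would still be incomplete. It concluded that a strongly exothermic step with those bonds would have a central transition state.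

Now the height of the climb. Unless something else is named, an energy here is an electronic energy with zero-point energy at ωB97M-V/def2-TZVP on geometries from B3LYP-D3(BJ)/def2-SVP in the gas phase, and a barrier is counted from the minimum at the reactant end of the path. The calculation gives a barrier in electronic energy with zero-point energy above the minimum at the reactant end of the path at ωB97M-V/def2-TZVP//B3LYP-D3(BJ)/def2-SVP in the gas phase that comes to 41.8 kcal/mol. The blind forecast of 32.0 kcal/mol for the barrier in electronic energy with zero-point energy above the minimum at the reactant end of the path at ωB97M-V/def2-TZVP//B3LYP-D3(BJ)/def2-SVP in the gas phase lies 9.8 kcal/mol under the calculated value. For the step as a whole, the computed value is a -43.4 kcal/mol reaction energy in electronic energy with zero-point energy between the minima at the two ends of the path at ωB97M-V/def2-TZVP//B3LYP-D3(BJ)/def2-SVP in the gas phase.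

Back to the geometry, with the bond to the migrating ring. The optimised structures have C6-C2 at 1.46 Å at the reactant end of the path and then C6-C2 at 1.53 Å at the transition state. The forecast of 1.95 Å for C6-C2 is 0.42 Å longer than the calculated value.

Next is the ring bond that frees the carbon dioxide unit from O3, with C8-O3 at 1.39 Å at the reactant end of the path and then C8-O3 at 2.19 Å at the transition state. The forecast of 1.85 Å for C8-O3 is 0.34 Å shorter than the calculated value.

The weak ring bond comes with N1-O9 at 1.40 Å at the reactant end of the path and then N1-O9 at 1.91 Å at the transition state. The new bond to nitrogen has C6-N1 at 2.16 Å and then C6-N1 at 1.38 Å at the product end of the path.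

Now the look of the saddle point. By bond order is meant the Wiberg bond order in the IAO basis, by charge the IAO charge, at B3LYP-D3(BJ)/def2-SVP. Around the migrating carbon, the calculation shows C6-C2 with a bond order of 0.85 at the transition state and C6-N1 with a bond order of 0.16. In the ring, the two breaking bonds appear as N1-O9 with a bond order of 0.36 and C8-O3 with a bond order of 0.17. The two bonds that stay appear as C2-O3 with a bond order of 1.52 and O9-C8 with a bond order of 1.68. For charge, O3 carries -0.30 e on O3 at the reactant end of the path and then -0.47 e on O3 at the transition state.

How far has each bond come? C6-N1 has made 14% of its change in bond order, and C6-C2 has made 20% of its change in bond order. N1-O9 has made 64% of its change in bond order, and C8-O3 has made 83% of its change in bond order. The four forming and breaking bonds have made 45% of their change in bond order on average. The blind forecast that the transition state would be central holds: the transition state is central.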